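On seeing `c1ccc([C@@H]2C[C@]3(N4CCCCC4)CC[N@+:4]([CH2:2][CH:1]=[CH2:5])([O-:8])[C@H]2[C@H](c2ccccc2)C3)cc1>>C1N([C@]23CC[N:4]([O:8][CH2:5][CH:1]=[CH2:2])[C@H]([C@@H](C2)c2ccccc2)[C@H](c2ccccc2)C3)CCCC1`, the forecaster thought that the allyl group would move from N4 over to O8. In kind, the step is a [2,3]-sigmatropic shift of an N-allyl amine oxide.

In the reactant, N4 is a ring atom of a bicyclic cage that carries two phenyl groups and a piperidine ring, and it bears O8 and an allyl arm running C2, C1, C5. N4 has a positive formal charge and O8 a negative one; in the product both are neutral. C5-O8 forms and C2-N4 breaks, while C1-C2 becomes double and C5-C1 turns into a single bond.

The forecaster reasoned that neutralising the charge separation would make the step clearly exothermic. It reasoned that a weak bond to the cationic nitrogen would be traded for a carbon-oxygen bond, and it concluded that the transition state should be early. The forecaster judged that the cage around N4 would destabilise the reactant and that partial loss of the allyl group would bring the barrier down slightly. The forecaster expected C2-N4 to stretch noticeably, since it thought the bond weak and the cationic nitrogen a good leaving centre. The forecaster reasoned that an early transition state should leave C5-O8 long, with plenty of distance to its final value. The forecaster concluded with one figure for the barrier and one length for each of those two bonds.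

Now for the calculation. The neural network potential OrbMol v2 yielded both geometries and energies. Values are gas-phase electronic energy, measured from the starting minimum, if nothing else is said.

The energy balance of the step is a reaction energy of -12.5 kcal/mol, between the path's two minima. The reactant faces a 20.2 kcal/mol barrier. The blind forecast of 17.0 kcal/mol for the barrier lay 3.2 kcal/mol too low. The barrier belongs to a single starting conformer.

Next comes the geometry. GFN2-xTB yielded the bond orders, of Wiberg's kind. The allyl frame shows C1-C2 with a bond order of 1.44 at the transition state and C5-C1 with a bond order of 1.46. The two bonds at its ends show C5-O8 with a bond order of 0.41 and C2-N4 with a bond order of 0.39.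

The nitrogen side of the allyl arm shows C2-N4 at 1.52 Å at the path's reactant end and C2-N4 measuring 1.97 Å at the transition state. The forecast of 1.95 Å for C2-N4 ended up 0.02 Å too short. The oxygen side shows C5-O8 measuring 1.42 Å at the path's product end and C5-O8 measuring 1.97 Å at the transition state. The guess of 2.15 Å for C5-O8 was 0.18 Å too long. The potential was built to copy ωB97M-V with def2-TZVPD. The energy of the saddle point was lowered by three tenths of a kcal/mol, a shift fitted to DFT on similar steps.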